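`C[C:3](=[O:2])/[C:5](N)=[CH:9]/O>>C[C:3]1=[C:5](N)[C@H:9](O)[O:2]1` is the first reaction; `C#C/[CH:11]=[CH:12]\[N:4](C)[NH2:8]>>C#C[CH2:11]/[CH:12]=[N+:4](/C)[NH-:8]` is the second reaction. Do the two barriers keep their order and their distance from each other on the way from electronic energy to free energy?

What is the molecule that enters the first reaction? It is an open chain, `C[C:3](=[O:2])/[C:5](N)=[CH:9]/O`. C3 is the carbon of a ketone: it bears a methyl group, the doubly bonded oxygen O2, and C5. C5 bears an amino group and is doubly bonded to C9. C9 bears one hydrogen and a hydroxyl group, which makes this end of the chain an enol.

Which bonds change in it? O2 and C9 stand at the two ends of a run of four atoms: O2, C3, C5, C9. C9-O2 forms, and the run becomes a ring. C3-O2 drops to a single bond, C3-C5 rises to a double bond, and C5-C9 drops to a single bond. One bond forms and none breaks. At the transition state the reacting atoms form a ring of four atoms.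

What is there at the end that was not there at the start? The product is `C[C:3]1=[C:5](N)[C@H:9](O)[O:2]1`. It holds a ring of four atoms, three carbons and one oxygen. The ketone is gone, and O2 is now an ether oxygen between C3 and C9. The methyl group stays on C3, the amino group on C5 and the hydroxyl group on C9. C9 now carries two oxygen atoms, O2 and that of the hydroxyl group, and it is drawn as a stereocentre.

What is the molecule that enters the second reaction? It too is an open chain, `C#C/[CH:11]=[CH:12]\[N:4](C)[NH2:8]`. A terminal alkyne hangs on C11. C11 is doubly bonded to C12, and each of the two bears one hydrogen. C12 is bonded to N4, which bears a methyl group and N8. N8 is an amino nitrogen with two hydrogens, and H8 is one of them.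

Which bonds change here? N8-H8 breaks and C11-H8 forms: a hydrogen moves from nitrogen to carbon. C11-C12 drops to a single bond. The link between C12 and N4, drawn single at the start, is drawn double at the end. One bond forms and one breaks.

What is new in this product? It is `C#C[CH2:11]/[CH:12]=[N+:4](/C)[NH-:8]`. C11 has become a methylene carbon between the alkyne and C12. N4 bears a positive formal charge, and N8, left with one hydrogen, bears a negative one. The chain stays open and the alkyne is untouched.

Where are the two alike, and where do they part? In each, a carbon-carbon double bond with a nitrogen on one of its carbons is drawn single at the end, and a new double bond stands next to it. The first reaction closes a ring and leaves every atom without formal charge; the second reaction closes none and ends with two formal charges. The first molecule holds two oxygen atoms and one nitrogen, the second two nitrogens, an alkyne and no oxygen. On the matter of hydrogen, one or more of the bonds that form or break in the second reaction end at a hydrogen atom, in the first reaction none does; both start from one molecule and end as one.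

On what footing are the barriers counted?

The level is ωB97M-V/def2-TZVP on geometries from B3LYP-D3(BJ)/def2-SVP in the gas phase throughout; each barrier is counted from the minimum at the reactant end of the path.

From where do the terms beyond the electronic energy come?

Zero-point and thermal terms come from the frequencies at B3LYP-D3(BJ)/def2-SVP, at 298.15 K.

How high is each barrier in each kind of energy?

The barrier of the first reaction, kind by kind, in kcal/mol: 42.3 (electronic energy), 41.3 (with zero-point energy), 41.1 (enthalpy), 41.7 (free energy, harmonic, 1 atm), 41.6 (free energy, low modes after Grimme, 1 M).

The barrier of the second reaction, kind by kind, in kcal/mol: 44.2 (electronic energy), 40.9 (with zero-point energy), 40.2 (enthalpy), 42.0 (free energy, harmonic, 1 atm), 41.6 (free energy, low modes after Grimme, 1 M).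

What does zero-point energy do to each barrier? In the calculation, zero-point energy shifts the second reaction's barrier by -3.3 kcal/mol and the first reaction's by -1.0 kcal/mol; 2.3 kcal/mol lies between the two steps, and the lower one is the second reaction's.

And the step from enthalpy to free energy? By the computed frequencies, from enthalpy to free energy (harmonic, 1 atm) the second reaction's barrier shifts by +1.8 kcal/mol and the first reaction's by +0.6 kcal/mol; 1.2 kcal/mol lies between the two steps, and the higher one is the second reaction's.

Does the change of standard state touch either barrier?

Moving the standard state from 1 atm to 1 M leaves both free-energy barriers as they are: in each reaction one species goes in and one saddle point comes out.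

Where does each zero-point step stand among computed reactions of its own sort? For the ring closure, -1.0 kcal/mol is the first reaction's zero-point step; the 4,051 computed reactions from one molecule with no hydrogen among the atoms whose bonds form or break have a median of -1.8 kcal/mol, with the first tenth at -3.3 kcal/mol and the last at -0.8 kcal/mol: it lies between the two tenths. For the hydrogen shift, -3.3 kcal/mol is the second reaction's zero-point step; the 2,900 computed reactions from one molecule with a hydrogen among the atoms whose bonds form or break have a median of -3.7 kcal/mol, with the first tenth at -5.5 kcal/mol and the last at -2.6 kcal/mol: it lies between the two tenths.

What has become of order and distance at the end of the way? Here in electronic energy the second reaction's barrier is the higher by 1.9 kcal/mol; in free energy (low modes after Grimme, 1 M) the two are equal: the gap has closed.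

How often do computed pairs of this kind show such zero-point steps? As in 81 of 100 pairs of this kind, the reaction with a hydrogen among the atoms whose bonds form or break has the lower zero-point step.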